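In `N#C[C:1]1=[C:2](C#N)[C@H:7]2[CH2:6][CH2:4][C@@H:11]1[CH:3]=[C:10]2C(F)(F)F>>N#C[c:1]1[c:2](C#N)[cH:7][c:10](C(F)(F)F)[cH:3][cH:11]1.[CH2:6]=[CH2:4]`, two bonds have to break, C7-C6 and C11-C4. The step drawn here, read from left to right, is a retro-Diels-Alder loss of an alkene from a bicyclooctadiene to an arene. The reactant `N#C[C:2]1=[C:1](C#N)[C@H:11]2[CH:3]=[C:10](C(F)(F)F)[C@@H:7]1[CH2:6][CH2:4]2` has two bridgehead carbons, C7 and C11, each carrying one hydrogen and joined by three bridges of two carbons each. One bridge runs from C7 through C2 and C1 to C11 and contains the double bond C2-C1; one cyano group sits on C2 and another on C1. A further bridge runs from C7 through C10 and C3 to C11 and contains the double bond C3-C10; C10 bears the trifluoromethyl group and C3 carries one hydrogen. The remaining bridge consists of two methylene groups, C6 and C4, attached to C7 through C6 and to C11 through C4. At the bridgeheads the two breaking bonds have different surroundings: C7 is flanked by C2 and C10, which both carry a substituent other than hydrogen, whereas C11 is flanked by C1, with its cyano group, and by C3, with its hydrogen. Cleaving the two bonds releases the methylene bridge as ethene, `[CH2:6]=[CH2:4]`, in which C4-C6 rises to a double bond. The other product, `N#C[c:1]1[cH:11][cH:3][c:10](C(F)(F)F)[cH:7][c:2]1C#N`, is a benzene ring with cyano groups on two neighbouring carbons and a trifluoromethyl group on a third. In this ring, C7-C2, C7-C10, C1-C11 and C11-C3 gain double-bond character, while C2-C1 and C3-C10, drawn double in the reactant, become bonds of the arene. Each reaction energy is taken between the separate, relaxed molecules of the two sides; the energies are electronic, in the gas phase; one set of geometries, optimised at B3LYP-D3(BJ)/def2-SVP, serves both levels. For this step the calculation gives a reaction energy of -0.7 kcal/mol at B3LYP/def2-SVP and of 6.8 kcal/mol at B3LYP-D3(BJ)/def2-SVP; that is a shift of +7.5 kcal/mol; the two levels give the reaction energy opposite signs. Within the class, over 149 counted steps, the shift has its median at +8.0 kcal/mol; +7.2 kcal/mol to +9.4 kcal/mol holds eight of ten; among those counted, this step lies inside that span. As to a further step of the class, the reaction energy at B3LYP-D3(BJ)/def2-SVP is estimated as the one at B3LYP/def2-SVP plus 8.0 kcal/mol, give or take 1.4 kcal/mol, that span's farthest reach from its median; what the margin covers is the shift's spread among the counted steps, not the error of either level. This step by the rule: -0.7 kcal/mol plus 8.0 kcal/mol comes to 7.3 kcal/mol, where B3LYP-D3(BJ)/def2-SVP gives 6.8 kcal/mol; the two values lie 0.5 kcal/mol apart, inside the margin.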